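For the step `C[Si](C)(C)[C:1]([CH2:6][CH2:7][C:9](F)=[CH2:8])=[CH2:3]>>C[Si](C)(C)[C:1](=[CH2:6])[CH2:3][CH2:8][C:9](F)=[CH2:7]`, how high is the barrier, how long are the two partial bonds at the transition state, and where on the path does the saddle point lie?

The forecaster reasoned that the trimethylsilyl group would stay on C1 and the fluorine on C9, with only the methylene carbons exchanging their connections. In the drawn reactant C1 carries the silyl group and a double bond to C3, C9 carries the fluorine and a double bond to C8, and C6 and C7 form the two-carbon link between them. On the way to the product, C8-C3 forms and C7-C6 breaks. In the same step C1-C3 drops to a single bond, C8-C9 drops to a single bond, C6-C1 rises to a double bond and C9-C7 rises to a double bond. The step drawn here, read from left to right, is a Cope rearrangement. The molecules on the two sides of this step are the same, though atoms have changed places: the step is degenerate.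

The forecaster reasoned that a step with identical ends should have a symmetric transition state. It concluded that the two partial bonds should have equal lengths and that the transition state should be central. The two substituents stand on C1 and C9. The forecaster pictured these two carbons as radical-like at the saddle point. It thought that the silyl group would stabilise such a centre modestly and that the fluorine would do so weakly through its lone pairs. It expected both groups to tighten the transition state, with somewhat shorter partial bonds than in the unsubstituted parent, and it expected a slightly lowered barrier. The forecaster judged that a boat would leave the two halves eclipsed, with a poorer orbital interaction between them than in a chair. It expected a boat barrier well above a chair barrier, and it expected partial bonds a bit longer than in a chair. The forecaster concluded that the two substituents would take a little off the parent boat barrier, and that one shared figure should do for both partial bonds.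

Now the calculation. For the energies, the setting, unless another is named: enthalpy, PBE0-D3(BJ)/def2-SVP//B3LYP-D3(BJ)/def2-SVP, the gas phase, with a barrier measured from the reactant at its lowest located minimum. The energy account of the step opens with a 0.0 kcal/mol reaction energy in enthalpy between the reactant and the product, each at its lowest located minimum at PBE0-D3(BJ)/def2-SVP//B3LYP-D3(BJ)/def2-SVP in the gas phase. For the climb to the saddle point, the barrier in enthalpy above the reactant at its lowest located minimum in the gas phase, always with the saddle point and the minima on both sides as optimised at B3LYP-D3(BJ)/def2-SVP, comes to 33.9 kcal/mol at B3LYP-D3(BJ)/def2-SVP, 38.5 kcal/mol at M06-2X/6-31G(d), 36.9 kcal/mol at PBE0-D3(BJ)/def2-TZVP, 41.7 kcal/mol at ωB97X-D/def2-SVP and 36.5 kcal/mol at PBE0-D3(BJ)/def2-SVP. The blind forecast of 38.0 kcal/mol for the barrier in enthalpy above the reactant at its lowest located minimum at PBE0-D3(BJ)/def2-SVP//B3LYP-D3(BJ)/def2-SVP in the gas phase turned out 1.5 kcal/mol too high, which counts as a hit.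

Next, the geometry of that saddle point. The path runs in one stage, through a saddle point with a single imaginary frequency of 503i cm-1. There the six reacting atoms C3, C1, C6, C7, C9 and C8 form a ring in a boat shape. In the forming bond the calculation has C8-C3 measuring 2.15 Å at the transition state. The forecast of 2.02 Å for C8-C3 turned out 0.13 Å too short, which counts as a hit. The breaking bond starts from C7-C6 measuring 1.55 Å at the reactant end of the path and reaches C7-C6 measuring 2.15 Å at the transition state. The forecast of 2.02 Å for C7-C6 turned out 0.13 Å too short, which counts as a hit. C8-C3 at the transition state, 2.15 Å, and C7-C6, 2.15 Å, are about the same. The motion across the saddle point divides as follows: C8-C3 makes up 50% of the stretching of the two forming and breaking bonds in the imaginary mode, and C7-C6 makes up 50% of the stretching of the two forming and breaking bonds in the imaginary mode.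

For the bonding, charges are IAO charges and bond orders are Wiberg bond orders in the IAO basis, at B3LYP-D3(BJ)/def2-SVP. The forming and breaking bonds show C8-C3 with a bond order of 0.44 at the transition state and C7-C6 with a bond order of 0.44. On the fluorine side of the ring the optimised structure has C9-C7 with a bond order of 1.42 and C8-C9 with a bond order of 1.42. On the silyl side stand C6-C1 with a bond order of 1.44 and C1-C3 with a bond order of 1.44. How far has each bond come? C8-C3 has covered 45% of the way to its product bond order, and C7-C6 has covered 55% of the way to its product bond order. The two forming and breaking bonds have made 50% of their change in bond order on average, with a synchronicity of 0.89 at the transition state. As for the place on the path, the blind forecast that the transition state would be central holds: the saddle point is central.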